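`C[C:2](O)=[O:1].CC[CH:3]([OH:9])[CH3:7]`

Acetic acid carries a methyl group and a hydroxyl group on its carbonyl carbon C2, with O1 as the carbonyl oxygen; sec-butyl alcohol carries an ethyl group, the methyl carbon C7, a hydrogen and the hydroxyl oxygen O9 on C3, and H9 is the hydrogen on O9: `C[C:2](O)=[O:1].CC[CH:3]([OH:9])[CH3:7]>>CC[CH:3]=[O:9].C[C:2](O)([OH:1])[CH3:7]`. A class here gathers steps in which the same bonds change; in this step a carbon-carbon bond forms, a hydrogen-oxygen bond forms, a carbon-carbon bond breaks, a hydrogen-oxygen bond breaks, a carbon-oxygen single bond becomes a double bond and a carbon-oxygen double bond becomes a single bond; its fellow members are steps that start from two molecules, from a public data set, recomputed here. The sorting looks at the changing bonds and at which of them share an atom, at nothing beyond in the molecules; the members hold up to 10 non-hydrogen atoms. A methyl group and a hydrogen pass from the alcohol to the acid. The methyl group is attached through C7: C7-C3 breaks and C2-C7 forms. The hydroxyl hydrogen H9 passes from O9 to the carbonyl oxygen: H9-O9 breaks and O1-H9 forms. C3-O9 rises to a double bond, and C2-O1 drops to a single bond. At the saddle point the reacting atoms C2, O1, H9, O9, C3 and C7 form a ring of six atoms. The products are propanal, whose C3 now bears a double bond to O9, and a geminal diol, whose C2 now bears two methyl groups and two hydroxyl groups. The geometries come from B3LYP-D3(BJ)/def2-SVP; the barriers, electronic energies in the gas phase, count from the separated molecules. This step's barrier reads 78.0 kcal/mol at M06-2X/def2-TZVP and 79.0 kcal/mol at ωB97M-V/def2-TZVP, a move by +1.0 kcal/mol. The 119 steps of its class computed alike show +1.4 kcal/mol in the median for that change, eight of ten between -0.2 kcal/mol and +2.2 kcal/mol: this step lies inside that span. The class's median move, +1.4 kcal/mol, is smaller than the allowance, so it is the allowance that counts; the barrier at ωB97M-V/def2-TZVP of a next step computed alike is estimated by its barrier at M06-2X/def2-TZVP with the class's median added, give or take 1.6 kcal/mol: the sum lay that near in eight of ten or more of the steps counted. If nothing is added, this step's barrier at M06-2X/def2-TZVP is 1.0 kcal/mol off the one at ωB97M-V/def2-TZVP; the sum with the median, 79.4 kcal/mol, is 0.4 kcal/mol off, within the allowance. This step belongs to the 119 steps counted.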